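`COC(=O)[N:5]=[N+:2]=[N-:4].C[CH:9]=[CH2:1]>>COC(=O)[N:5]1[N:2]=[N:4][C@H:9](C)[CH2:1]1`

`COC(=O)[N:5]=[N+:2]=[N-:4].O=C[CH:9]=[CH2:1]>>COC(=O)[N:5]1[N:2]=[N:4][C@@H:9](C=O)[CH2:1]1`

As drawn, from left to right, either reaction is a 1,3-dipolar cycloaddition of an azide to an alkene.

One group separates the two structures: the methyl member has a methyl group on C9 of the alkene, and the formyl member has a formyl group there, on an atom that gains a bond in the reaction. The alkene of the methyl member is propene, and that of the formyl member is acrolein; in each, C9 is double-bonded to C1, a methylene end with no substituent. The azide partner of both members is a chain of three nitrogen atoms, N5, N2 and N4, with a formal positive charge on the central N2 and a formal negative charge on the terminal N4. N5 bears a methyl ester group through its carbonyl carbon. In both reactions two bonds form, N5-C1 and N4-C9, and no bond breaks outright as drawn: N5-N2 drops to a single bond, and C1-C9 drops to a single bond. The products are neutral five-membered rings of N5, N2, N4, C9 and C1, with a double bond between N2 and N4. The ester group stays on N5, and C9 keeps the methyl group in one product and the formyl group in the other.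

The barriers are told in electronic energy, all of them at B3LYP-D3(BJ)/def2-SVP; no lower barrier is named where the two lie within 1.0 kcal/mol; the geometries come from the gas phase for both media; both members' barriers are counted from the separated molecules.

The methyl member's barrier stands at 13.9 kcal/mol and the formyl member's at 11.2 kcal/mol in the gas phase; between the two lies a gap of 2.7 kcal/mol, the formyl member being the lower.

For the methyl member the barrier in a conductor-like polarizable continuum model of acetonitrile is 14.5 kcal/mol, for the formyl member it is 12.6 kcal/mol; between the two lies a gap of 1.9 kcal/mol, the formyl member being the lower.

The change from the gas phase to the conductor-like model of acetonitrile moves the methyl member's barrier by +0.6 kcal/mol and the formyl member's by +1.4 kcal/mol; the formyl member's barrier less the methyl member's makes a gap of -2.7 kcal/mol before the change and of -1.9 kcal/mol after, a move of 0.8 kcal/mol.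

For the 490 pairs counted in this class, which 505 reactions make up, a barrier's move has a median size of 1.4 kcal/mol, a gap's move one of 0.5 kcal/mol, and eight of ten gaps move by no more than 1.1 kcal/mol; counted over the 278 pairs whose gap is called in the gas phase: the same order in the conductor-like model of acetonitrile in 228, the other order in none, too close to call in 50; this pair is one of those counted.

As for a further pair of this class, the gap in the conductor-like model of acetonitrile is estimated as the gap in the gas phase, plus or minus 1.1 kcal/mol in eight cases of ten; a barrier by itself moves by 1.4 kcal/mol in the median, at least twice as far as a gap (0.5 kcal/mol); how true the continuum model is lies outside these numbers.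

For this pair the gap's move is 0.8 kcal/mol: within the 1.1 kcal/mol of eight in ten; and the order stands: the lower barrier is the formyl member's in the gas phase and in the conductor-like model of acetonitrile.

How often such an estimate holds was counted on some computed cases of the class; for further cases it may hold less often.

With the geometries unchanged, a better level, ωB97M-V/def2-TZVP, gives gas-phase barriers of 21.1 kcal/mol for the methyl member and 18.6 kcal/mol for the formyl member.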